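`[H]/N=[C:1](/C)[N:7](C)[CH:6]=[C:3]=C`

C1-C3 has to be made and N7-C1 has to be broken in `[H]/N=[C:1](/C)[N:7](C)[CH:6]=[C:3]=C>>[H]/N=[C:1](/C)[C:3](=C)/[CH:6]=[N:7]/C`. A carbon-carbon bond forms, a carbon-nitrogen bond breaks, a carbon-nitrogen single bond becomes a double bond and a carbon-carbon double bond becomes a single bond: this pattern the step shares with the other members of its class, steps that start from one molecule, all from two public data sets, all recomputed at one level. Membership goes by the changing bonds and by which of them share an atom, not by what else the molecule bears; the largest member has 10 non-hydrogen atoms. The reactant is an open-chain amidine carrying an allene on nitrogen. C1 is the amidine carbon: it bears a methyl group, a double bond to a nitrogen with one hydrogen, and a single bond to N7. N7 is a tertiary nitrogen with three single bonds, to C1, to its own methyl group and to C6. C6 bears one hydrogen and starts the allene, double-bonded to C3, and C3 is the middle carbon of that allene, double-bonded in turn to a methylene end. At the saddle point C1, N7, C6 and C3 form a ring of four atoms. N7-C6 rises to a double bond and C6-C3 drops to a single bond. The product is an open-chain compound with a new imine, C6 double-bonded to N7, whose nitrogen carries the methyl group. C3 now bears C1, C6 and the methylene end, and C1 bears C3 where it had N7. The two barriers are taken from the minimum at the reactant end of the path; one level serves throughout, B3LYP-D3(BJ)/def2-SVP in the gas phase, for geometries and harmonic frequencies too; in this class one molecule passes through the saddle point. The zero-point energy is the vibrational energy left at absolute zero; the saddle point's share less the starting point's is added to the electronic barrier. -2.0 kcal/mol: that is the correction of this step, whose barrier is 47.7 kcal/mol in electronic energy and 45.7 kcal/mol with zero-point energy. The class is counted over 194 steps: their median correction is -2.3 kcal/mol, and four in five of them fall between -3.1 kcal/mol and -1.6 kcal/mol; the step told here lies inside that range. On a further step of the class take 2.3 kcal/mol off the electronic barrier and keep a margin of 0.8 kcal/mol: that held in at least four of five counted steps. Checked on this step itself: 45.4 kcal/mol from the rule, 45.7 kcal/mol from the calculation, a distance of 0.3 kcal/mol, inside the margin.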